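`[CH:1]#[N+:4][CH2-:3].COC(=O)[C:7](CO)=[CH2:5]`

On C7 of the alkene `COC(=O)[C:7](CO)=[CH2:5]` sit a methyl ester group and a hydroxymethyl group, and C5, the other alkene carbon, is an unsubstituted methylene end. In the nitrile ylide `[CH:1]#[N+:4][CH2-:3]`, C1 is a terminal carbon with one hydrogen, triply bonded to N4, which carries a formal positive charge; C3, singly bonded to N4, is a methylene carbon with a formal negative charge. The product is `COC(=O)[C@@:7]1(CO)[CH:1]=[N:4][CH2:3][CH2:5]1`. The step drawn here, read from left to right, is a 1,3-dipolar cycloaddition of a nitrile ylide to an alkene. The product molecule is a neutral five-membered ring of four carbons and one nitrogen. Two bonds are new on the product side: C1-C7 forms between the ylide's carbon bearing one hydrogen and the alkene's substituted carbon, and C3-C5 forms between the two methylene carbons. C7-C5 drops to a single bond. The carbon-nitrogen triple bond of the ylide appears in the ring as a carbon-nitrogen double bond, and the formal charges on N4 and C3 are gone. No atom leaves either partner. In the ring, C7 bears the ester group, the hydroxymethyl group, C1 and C5, and it is drawn with one defined configuration. Electronic energies in the gas phase are used throughout; one set of geometries, optimised at B3LYP-D3(BJ)/def2-SVP, serves both levels; a reaction energy is the difference between the separate, relaxed molecules of the two sides. At B3LYP-D3(BJ)/def2-SVP this step's reaction energy is -70.4 kcal/mol; at ωB97M-V/def2-TZVP it is -75.9 kcal/mol: a shift of -5.5 kcal/mol. For this class (262 counted steps), the same change of level shifts the reaction energy by -6.6 kcal/mol in the median, by -7.9 kcal/mol to -5.8 kcal/mol in eight of ten; among those counted, this step lies over that span. As to a further step of the class, take 6.6 kcal/mol off the value at B3LYP-D3(BJ)/def2-SVP, and the result estimates that step's reaction energy at ωB97M-V/def2-TZVP, usually to within 1.3 kcal/mol, that span's farthest reach from its median; the margin is on the shift between the two levels alone, not on how accurate either level is. On this step: -70.4 kcal/mol less 6.6 kcal/mol gives -77.0 kcal/mol; the value computed at ωB97M-V/def2-TZVP is -75.9 kcal/mol; the two values lie 1.1 kcal/mol apart, inside the margin; a step beyond the span's end nearer the median can still lie inside the margin, which is the span's longer side.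

How often such an estimate holds was counted on some computed cases of the class; for further cases it may hold less often.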